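`N[NH:1][N:9](O)[CH2:6][CH:8]=O`

The ring in which the bonds change holds four atoms at the saddle point, N1, N9, C6 and C8, in the reaction `N[NH:1][N:9](O)[CH2:6][CH:8]=O>>O[N:9]=[CH2:6].N[NH:1][CH:8]=O`.

What changes in this step is this: a carbon-nitrogen bond forms, a carbon-carbon bond breaks, a nitrogen-nitrogen bond breaks and a carbon-nitrogen single bond becomes a double bond; the class of this step holds steps that start from one molecule, taken from a public data set and computed anew, that share one pattern of such changes with it. The class takes in which changing bonds share an atom and leaves out all else in a structure; in size the members go up to 9 non-hydrogen atoms.

What is the reactant? It is one open-chain molecule, `N[NH:1][N:9](O)[CH2:6][CH:8]=O`, with three nitrogens in a row. A terminal amino group stands on N1, which carries one hydrogen and is bonded to N9. N9 carries a hydroxy group and the methylene carbon C6. C6 is bonded to C8, the carbon of an aldehyde group, with one hydrogen and a doubly bonded oxygen on it.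

Which bonds change? On C8, N1-C8 forms and C6-C8 breaks. Between the nitrogens, N9-N1 breaks. C6-N9 rises to a double bond.

What is new in the products? The step ends in two molecules. In `[CH2:6]=[N:9]O`, the new double bond joins the methylene end C6 to N9, and N9 now bears the hydroxy group and C6 alone. In `N[NH:1][CH:8]=O`, the new N1-C8 bond places an aldehyde-type carbon on N1, so that C8 now bears N1, its hydrogen and its oxygen.

B3LYP-D3(BJ)/def2-SVP, gas phase, for energies, geometries and harmonic frequencies alike; in this class one molecule passes through the saddle point, and both barriers count from the minimum at the reactant end of the path. To the electronic barrier is added the change in zero-point energy, the energy that a molecule's vibrations keep even at absolute zero. In electronic energy the barrier is 47.6 kcal/mol, with zero-point energy 46.2 kcal/mol: this step's correction comes to -1.4 kcal/mol. Over 55 counted steps of the class: a median correction of -3.0 kcal/mol, -3.9 kcal/mol to -1.9 kcal/mol for four in five; this step's correction lies over that range. On a further step of the class take 3.0 kcal/mol off the electronic barrier and keep a margin of 1.1 kcal/mol: that held in at least four of five counted steps. Applied here the rule yields 44.6 kcal/mol, the calculation 46.2 kcal/mol; that leaves 1.6 kcal/mol, which is outside the margin. B3LYP-D3(BJ)/def2-SVP puts this step's electronic barrier too low: on the same geometries ωB97M-V/def2-TZVP gives 56.9 kcal/mol.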